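Which bonds change in `C/[N+:9]([CH2-:7])=[CH:2]\C#N.Br[C:4]#[CH:6]>>C[N:9]1[CH2:7][CH:6]=[C:4](Br)[C@@H:2]1C#N`, and how high is the barrier of this step?

Start with the bonds. Two have to be made: C2-C4 and C7-C6. No bond as drawn breaks outright. C4-C6 is drawn as a triple bond on the left of the arrow and as a double bond on the right, and the carbon-nitrogen double bond of the left-hand partner is drawn single in the product.

Now look at the partners. In the left-hand one, N9 carries a methyl group and a formal plus charge. It is joined to C7, a methylene end with a formal minus charge, and by its double bond to C2, which bears one hydrogen and the cyano group. That gives a chain of three atoms, C7, N9 and C2, and its two carbon ends are the atoms that take up the new bonds. The other partner is an alkyne of two carbons: C4 bears the bromine and C6 bears a hydrogen.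

Follow the labels across the arrow. C2 ends up bonded to C4, the bromine-bearing carbon, and C7 ends up bonded to C6, the hydrogen-bearing carbon. Walk round the product from N9 to C7, then C6, then C4, then C2, and back to N9. That is a five-membered ring with one nitrogen in it. The formal charges of the left-hand partner are gone, and C2 has become a stereocentre. Both new bonds belong to this one step. How high is the pass from the two partners to that ring?

No structure was relaxed in a solvent: each number there rests on single points at the gas-phase geometries and is set against the gas phase; energies are electronic, at B3LYP-D3(BJ)/def2-SVP, the barrier counted from the complex of the two partners; 0.5 kcal/mol or less counts as about the same. For this ring closure the calculation finds a barrier of 4.7 kcal/mol in the gas phase. In acetonitrile the conductor-like model raises the barrier by 0.8 kcal/mol and SMD raises it by 0.2 kcal/mol: the second counts as about the same as in the gas phase. The cyano group stays attached to C2 with its triple bond drawn alike on both sides of the arrow. In toluene the conductor-like model raises the barrier by 0.4 kcal/mol and SMD lowers it by 0.1 kcal/mol: both count as about the same as in the gas phase. The bromine stays bonded to C4 on both sides of the arrow. In the conductor-like model the barrier comes out about the same in acetonitrile and in toluene: 0.4 kcal/mol apart. By charge is meant the IAO charge. The labelled atoms are C2, the cyano-bearing carbon, C4, the bromine-bearing carbon, C6, the alkyne carbon with the hydrogen, C7, the methylene carbon, and N9, the nitrogen with the methyl group; at them C2-C4 and C7-C6 form, and C4-C6 is drawn triple on the left and double on the right. At the transition state the labelled atoms bear about as much charge, signs aside, as at the reactant end of the path. In every 100 steps computed alike whose labelled atoms bear about as much charge, signs aside, at the transition state, acetonitrile in the conductor-like model lowers the barrier in 51, raises it in 16 and leaves it about the same in 33: this step belongs to the 16 with the higher barrier; in SMD acetonitrile leaves this step's barrier about the same.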